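What changes, atom by atom, in this step: `CC(C)c1cc[c:7]([N+:1]#[C-:4])cc1>>CC(C)c1cc[c:7]([C:4]#[N:1])cc1`?

The step drawn here, read from left to right, is a rearrangement of an isocyanide to a nitrile.

Start with the left side and look at what is attached to the reacting atoms. The molecule there, `[C-:4]#[N+:1][c:7]1ccc(C(C)C)cc1`, is a benzene ring with two substituents para to each other: an isopropyl group and an isocyanide group. C7 is the ring carbon that carries the isocyanide group, and its neighbours are two ring carbons and N1. N1 stands between C7 and C4, is bonded to C4 by a triple bond, and carries the formal positive charge. C4 is the end atom of the group: its one partner is N1, and it carries the formal negative charge.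

Now the right side. The molecule there, `CC(C)c1cc[c:7]([C:4]#[N:1])cc1`, is a benzene ring with the isopropyl group para to a cyano group. Here C7 carries C4, and C4 stands between C7 and N1, triple-bonded to N1. N1 is the end atom, and neither atom has a formal charge.

Two bonds differ between the sides. C7-C4 forms, a new bond from the ring carbon to the carbon of the group. C7-N1 breaks.

All energies are electronic energies in the gas phase; reaction energies are differences between the reactant and the product, each at its lowest located minimum; the geometries come from B3LYP-D3(BJ)/def2-SVP and stay the same at both levels. This step's reaction energy is -19.5 kcal/mol at B3LYP-D3(BJ)/def2-SVP and -20.0 kcal/mol at ωB97M-V/def2-TZVP; that is a shift of -0.5 kcal/mol. For this class (192 counted steps), the shift has its median at -0.5 kcal/mol; -0.6 kcal/mol to -0.3 kcal/mol holds eight of ten; this step, one of those counted, lies inside that span. For a further step in this class, the reaction energy at ωB97M-V/def2-TZVP is estimated as the one at B3LYP-D3(BJ)/def2-SVP less 0.5 kcal/mol; the margin is 0.2 kcal/mol, that span's farthest reach from its median; the margin is on the shift between the two levels alone, not on how accurate either level is. Worked on this step, -19.5 kcal/mol less 0.5 kcal/mol makes -20.0 kcal/mol: the value at ωB97M-V/def2-TZVP, to the tenth.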